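`C[CH:8]=[C:4]=O.O=[C:3]=[CH:7]F`

Bonds among C8, C4, C7 and C3 have to be made and broken in `C[CH:8]=[C:4]=O.O=[C:3]=[CH:7]F>>C[C@H:8]1[C:4](=O)[C@H:7](F)[C:3]1=O`. As drawn, from left to right, this step is a [2+2] cycloaddition of two ketenes to a cyclobutane-1,3-dione. On the left stands methylketene, `C[CH:8]=[C:4]=O`, in which C8 carries a methyl group and one hydrogen and is double-bonded to C4, the carbon that also bears the oxygen. Its partner is fluoroketene, `O=[C:3]=[CH:7]F`, in which C7 carries a fluorine atom and one hydrogen and is double-bonded to C3, the carbon bonded to oxygen in this molecule. On the right stands one molecule, `C[C@H:8]1[C:4](=O)[C@H:7](F)[C:3]1=O`, with a four-membered carbon ring running C8, C4, C7, C3. C8-C3 forms, and C4-C7 is a new bond. C8-C4 drops to a single bond, and C7-C3 drops to a single bond. C4 and C3 are ketone carbons opposite each other in the ring; C8 and C7, each a stereocentre as drawn, stand between them. The geometries come from B3LYP-D3(BJ)/def2-SVP and stay the same at both levels; a reaction energy is the difference between the separate, relaxed molecules of the two sides; the comparison is of electronic energies in the gas phase. This step's reaction energy is -36.1 kcal/mol at B3LYP-D3(BJ)/def2-SVP and -30.2 kcal/mol at B3LYP-D3(BJ)/def2-TZVP, a shift of +5.9 kcal/mol. Within the class, over 52 counted steps, shifts run from +6.0 kcal/mol to +8.0 kcal/mol in eight cases of ten, with a median of +6.9 kcal/mol; not among those counted, this step lies under that span. On a further step of the class, its reaction energy at B3LYP-D3(BJ)/def2-SVP plus 6.9 kcal/mol stands for the one at B3LYP-D3(BJ)/def2-TZVP, allowing 1.1 kcal/mol (how far the span above reaches from its median); that margin is on the change of level alone. On this step: -36.1 kcal/mol plus 6.9 kcal/mol gives -29.2 kcal/mol; at B3LYP-D3(BJ)/def2-TZVP the calculation gives -30.2 kcal/mol, 1.0 kcal/mol away, inside the margin; since the margin is the span's longer side, a step beyond the end nearer the median can still lie inside it. With the geometries unchanged, a better level, ωB97M-V/def2-TZVP, gives this step a reaction energy of -36.2 kcal/mol.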